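Exam question: describe how the reaction `[CH2:5]=[N+:1]=[N-:4].FC(F)(F)c1ccc(C[C:6]#[CH:3])cc1>>FC(F)(F)c1ccc(C[C:6]2=[CH:3][N:4]=[N:1][CH2:5]2)cc1` runs from its reactant end to its product end.

Start with the two reactants as drawn. `[CH2:5]=[N+:1]=[N-:4]` is a chain of three heavy atoms: C5 carries two hydrogens and is double-bonded to N1, which bears the formal positive charge, and N1 is double-bonded to N4, which bears the formal negative charge. C5 and N4 are the two ends of this chain, and N1 stands between them. `FC(F)(F)c1ccc(C[C:6]#[CH:3])cc1` has a carbon-carbon triple bond, C6-C3, at the end of its chain. C3 carries one hydrogen. C6 carries a methylene link to a benzene ring, and that ring has a trifluoromethyl group para to the link.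

The product `FC(F)(F)c1ccc(C[C:6]2=[CH:3][N:4]=[N:1][CH2:5]2)cc1` holds a five-membered ring with two adjacent nitrogens in it. Going round that ring by labels gives C6, C3, N4, N1, C5 and back to C6. Two bonds form: C5-C6 and N4-C3. In the drawing, C5-N1 drops to a single bond and C6-C3 drops to a double bond. C5 is thus joined to the carbon with the methylene link, and N4 to the carbon with the hydrogen.

As drawn, from left to right, this step is a 1,3-dipolar cycloaddition of a diazo compound to an alkyne.

Two conventions apply to all that comes next. Unless something else is named, barriers are counted from the complex of the two partners and given in electronic energy, in the gas phase, at B3LYP-D3(BJ)/def2-SVP. The bond orders are of Wiberg's kind, in the IAO basis.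

The atoms to look at are C5 and C6, and N4 and C3, the pairs that the new bonds join. In the calculation, once 3% of the stretch of the path in which the bonds change lies behind, the electronic energy at B3LYP-D3(BJ)/def2-SVP in the gas phase has come to 10.9 kcal/mol above the complex of the two partners; C5-C6 measures 2.62 Å (bond order 0.07), N4-C3 measures 2.60 Å (0.06).

Where does the transition state lie? 32% of the stretch of the path in which the bonds change lies before the transition state.

How high does it stand? The calculation gives a barrier that comes to 19.2 kcal/mol in electronic energy above the complex of the two partners at B3LYP-D3(BJ)/def2-SVP in the gas phase. Beside it stands a barrier that comes to 20.9 kcal/mol in electronic energy above the complex of the two partners at ωB97M-V/def2-TZVP//B3LYP-D3(BJ)/def2-SVP in the gas phase.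

Is this transition state early or late? Early or late is judged here by the bond orders: on average the two forming bonds have come 27% of their way at the transition state (early under 40%, late over 60%), which makes it early; the place on the way, in per cent of the stretch, is a second measure. The path has a single stage.

The bonds to look at now are C5-C6 and N4-C3. Next, once 51% of the stretch of the path in which the bonds change lies behind, the electronic energy at B3LYP-D3(BJ)/def2-SVP in the gas phase has come to 10.7 kcal/mol above the complex of the two partners; C5-C6 measures 1.97 Å (bond order 0.64), N4-C3 measures 2.14 Å (0.53).

The path goes on beyond the point at 51% of that stretch: the energy there is still 59.4 kcal/mol above the minimum at the product end of the path. For the step as drawn, the calculation finds a reaction energy that comes to -48.7 kcal/mol in electronic energy between the minima at the two ends of the path at B3LYP-D3(BJ)/def2-SVP in the gas phase.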